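What could a forecaster see here, and what stayed hidden from it? It had the structures, the bonds that change, the level of theory and the medium, and it had no number from the calculation. The reaction as drawn is `[CH:8]#[N+:1][NH-:7].CC(=O)OCC[C:3]#[CH:6]>>CC(=O)OCC[c:3]1[cH:8][n:1][nH:7][cH:6]1`. As drawn, from left to right, this step is a 1,3-dipolar cycloaddition of a nitrile imine to an alkyne. Partner A is `[CH:8]#[N+:1][NH-:7]`, which bears N1, N7 and C8, and partner B is `[CH:6]#[C:3]CCOC(C)=O`, which bears C3 and C6.

Start with the drawing, since anyone can read it. In partner A, N1 stands between C8 and N7, so C8 and N7 are the two ends of a three-atom chain. In partner B, C3 and C6 are the two alkyne carbons, and a chain of two carbons links C3 to the ester group. Two bonds form, C8-C3 and N7-C6. The ring of the product holds five atoms: C3, C8, N1, N7 and C6.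

The drawing leaves three questions open. How high is the climb from the complex of the two partners? How long are the two forming bonds at the saddle point? And how far along the path does that saddle point stand?

The forecaster reasoned that partner A was a reactive, high-lying dipole with no stabilizing substituent. It concluded that the intrinsic barrier should be low. The forecaster reasoned that the large stabilization gained on closing the ring would bring an early transition state. Both forming bonds should then still be long, with C8-C3 expected at the shorter distance and N7-C6 at the longer one.

Now the climb, and for that the terms must be fixed: unless something else is named, an energy here is a free energy (low modes after Grimme, 1 M) at ωB97M-V/def2-TZVP on geometries from B3LYP-D3(BJ)/def2-SVP in the gas phase and a barrier is counted from the complex of the two partners. One functional alone would prove little to a sceptic, so several are worth asking. On the geometries optimised at B3LYP-D3(BJ)/def2-SVP, the saddle point's and those of the minima on both sides, the barrier in free energy (low modes after Grimme, 1 M) above the complex of the two partners in the gas phase comes to 15.4 kcal/mol at B3LYP-D3(BJ)/def2-SVP, 17.7 kcal/mol at M06-2X/def2-TZVP, 14.7 kcal/mol at PBE0-D3(BJ)/def2-TZVP, 18.2 kcal/mol at ωB97X-D/def2-TZVP and 16.3 kcal/mol at ωB97M-V/def2-TZVP. The blind forecast of 15.0 kcal/mol for the barrier in free energy (low modes after Grimme, 1 M) above the complex of the two partners at ωB97M-V/def2-TZVP//B3LYP-D3(BJ)/def2-SVP in the gas phase turned out 1.3 kcal/mol too low, which counts as a hit.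

And what lies at the far end of the step? Beyond the saddle point comes a reaction energy that comes to -96.2 kcal/mol in free energy (low modes after Grimme, 1 M) between the minima at the two ends of the path at ωB97M-V/def2-TZVP//B3LYP-D3(BJ)/def2-SVP in the gas phase. Do the frontier orbitals of the two partners single out one pairing? The gap from the HOMO of partner A to the LUMO of partner B at B3LYP-D3(BJ)/def2-SVP, 6.6 eV, and the gap from the HOMO of partner B to the LUMO of partner A at B3LYP-D3(BJ)/def2-SVP, 6.7 eV, are about the same.

Next, is the saddle point a genuine one, and what moves in it? The optimised structure has a single imaginary frequency of 398i cm-1. Of the stretching of the two forming bonds in the imaginary mode, C8-C3 makes up 66%. Does the path pause anywhere on its way to the ring? Along the path the bonds change in one stage.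

That leaves the geometry of the saddle point itself, one bond at a time. Take the carbon-carbon contact: the optimised structure has C8-C3 measuring 2.32 Å at the transition state. The forecast of 2.22 Å for C8-C3 turned out 0.10 Å too short, which counts as a hit. The contact at nitrogen comes next, with N7-C6 measuring 2.41 Å. The forecast of 2.36 Å for N7-C6 turned out 0.05 Å too short, which counts as a hit. For scale, the finished ring has C8-C3 measuring 1.42 Å at the product end of the path and N7-C6 measuring 1.36 Å.

How much bonding do these contacts carry? The terms come first: by bond order is meant the Wiberg bond order in the IAO basis, by charge the IAO charge, at B3LYP-D3(BJ)/def2-SVP. The saddle point carries C8-C3 with a bond order of 0.23 at the transition state and N7-C6 with a bond order of 0.21. What of the bonds inside the partners? There the same structure has N1-N7 with a bond order of 1.50, C8-N1 with a bond order of 2.13 and C3-C6 with a bond order of 2.63. How far along the path, then, is the saddle point? On average the two forming bonds stand at 17% of their change in bond order. The blind forecast that the transition state would be early holds: the saddle point is early.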